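`C[C:1]1=[CH:8][CH2:5][O:2][C:6](=O)[CH2:3]1`

Two bonds of the ring have to go: C3-C6 breaks and C5-O2 breaks. That is what it takes to turn the lactone `C[C:1]1=[CH:8][CH2:5][O:2][C:6](=O)[CH2:3]1` into the diene `C[C:1]([CH:8]=[CH2:5])=[CH2:3]` and the small molecule `O=[C:6]=[O:2]`. The remaining ring bonds shift to make up for it. C3-C1 rises to a double bond, C8-C5 rises to a double bond, O2-C6 rises to a double bond, and C1-C8 drops to a single bond. The ring as drawn has six atoms, and every one of its six bonds is touched.

How high is the saddle point for this fragmentation? And how does the answer depend on what kind of energy is quoted, and on the method used to get it?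

A convention is needed before anything is quoted: barriers are counted from the reactant at its lowest located minimum; unless something else is named they are given in electronic energy, in the gas phase, at ωB97M-V/def2-TZVP//B3LYP-D3(BJ)/def2-SVP. In that convention the step has a barrier of 43.5 kcal/mol in electronic energy above the reactant at its lowest located minimum at ωB97M-V/def2-TZVP//B3LYP-D3(BJ)/def2-SVP in the gas phase.

Now the kind of energy is varied. With the vibrational ground level added, the calculation returns a barrier of 41.0 kcal/mol in electronic energy with zero-point energy above the reactant at its lowest located minimum at ωB97M-V/def2-TZVP//B3LYP-D3(BJ)/def2-SVP in the gas phase. The enthalpy of activation is the heat content of the saddle point minus that of the starting material, thermal terms included. For this lactone it comes out as a barrier of 41.2 kcal/mol in enthalpy above the reactant at its lowest located minimum at ωB97M-V/def2-TZVP//B3LYP-D3(BJ)/def2-SVP in the gas phase. Then comes the free energy, and here the step shows a barrier of 41.3 kcal/mol in free energy (harmonic, 1 atm) above the reactant at its lowest located minimum at ωB97M-V/def2-TZVP//B3LYP-D3(BJ)/def2-SVP in the gas phase. Treating the soft vibrations differently leaves a barrier of 41.0 kcal/mol in free energy (low modes after Grimme, 1 atm) above the reactant at its lowest located minimum at ωB97M-V/def2-TZVP//B3LYP-D3(BJ)/def2-SVP in the gas phase. Changing the standard state as well, one finds a barrier of 41.0 kcal/mol in free energy (low modes after Grimme, 1 M) above the reactant at its lowest located minimum at ωB97M-V/def2-TZVP//B3LYP-D3(BJ)/def2-SVP in the gas phase.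

What do other methods make of the same geometries? Side by side, on the geometries optimised at B3LYP-D3(BJ)/def2-SVP, the saddle point's and those of the minima on both sides, the barrier in electronic energy above the reactant at its lowest located minimum in the gas phase comes to 38.8 kcal/mol at B3LYP-D3(BJ)/def2-SVP, 38.6 kcal/mol at B3LYP/6-31G(d), 43.9 kcal/mol at M06-2X/6-311+G(d,p), 41.3 kcal/mol at ωB97X-D/6-311+G(d,p) and 43.5 kcal/mol at ωB97M-V/def2-TZVP. Measured against the method that supplied the geometries, going from B3LYP-D3(BJ)/def2-SVP to B3LYP/6-31G(d)//B3LYP-D3(BJ)/def2-SVP, in electronic energy in the gas phase, moves the barrier, counted from the reactant at its lowest located minimum, by 0.2 kcal/mol, which counts as about the same. Next, going from B3LYP-D3(BJ)/def2-SVP to ωB97X-D/6-311+G(d,p)//B3LYP-D3(BJ)/def2-SVP, in electronic energy in the gas phase, raises the barrier, counted from the reactant at its lowest located minimum, by 2.5 kcal/mol. For the third of these, going from B3LYP-D3(BJ)/def2-SVP to M06-2X/6-311+G(d,p)//B3LYP-D3(BJ)/def2-SVP, in electronic energy in the gas phase, raises the barrier, counted from the reactant at its lowest located minimum, by 5.1 kcal/mol.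

What does a surrounding medium do to the climb? For the hydrocarbon solvent, going from the gas phase to a conductor-like polarizable continuum model of toluene at B3LYP-D3(BJ)/def2-SVP, in electronic energy, lowers the barrier, counted from the reactant at its lowest located minimum, by 1.7 kcal/mol. For the nitrile solvent in the same kind of model, going from the gas phase to a conductor-like polarizable continuum model of acetonitrile at B3LYP-D3(BJ)/def2-SVP, in electronic energy, lowers the barrier, counted from the reactant at its lowest located minimum, by 3.3 kcal/mol. In the other model of that solvent, going from the gas phase to the SMD (solvation model based on density) continuum model of acetonitrile at B3LYP-D3(BJ)/def2-SVP, in electronic energy, lowers the barrier, counted from the reactant at its lowest located minimum, by 2.6 kcal/mol.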